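`COC(=O)[CH:3]=[N+:1]=[N-:4].c1coc([C:9]#[CH:6])n1`

The two bonds that have to be made are C3-C6 and N4-C9, and the reaction as drawn is `COC(=O)[CH:3]=[N+:1]=[N-:4].c1coc([C:9]#[CH:6])n1>>COC(=O)[C@H:3]1[N:1]=[N:4][C:9](c2ncco2)=[CH:6]1`. The diazo compound `COC(=O)[CH:3]=[N+:1]=[N-:4]` brings C3 and N4, linked through N1. The alkyne `[CH:6]#[C:9]c1ncco1` brings C6, a terminal carbon with its hydrogen, and C9, which carries the five-membered ring of carbon, nitrogen and oxygen atoms. In the product a five-membered ring closes through C3, N1, N4, C9 and C6, and C3-N1 drops to a single bond and C6-C9 to a double bond.

The two reactions differ in one group. C3 bears a methoxycarbonyl group in the reaction above and a methyl group in `C[CH:3]=[N+:1]=[N-:4]`, and the alkyne is the same in both. The varied group stands directly on an atom that gains a bond, and C3-C6 is that new bond. N4, at the other end of the diazo unit, lies beyond N1. What does this one exchange do to the barrier? And what happens at each of the two new bonds, the one on the substituted carbon and the one at the other end?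

Barriers are counted from the separated molecules; unless something else is named they are given in electronic energy, in the gas phase, at ωB97M-V/def2-TZVP//B3LYP-D3(BJ)/def2-SVP. Across the pair, the calculation finds that going from the methyl member to the methoxycarbonyl member raises the barrier in electronic energy above the separated molecules at ωB97M-V/def2-TZVP//B3LYP-D3(BJ)/def2-SVP in the gas phase by 5.8 kcal/mol, from 11.6 kcal/mol to 17.4 kcal/mol.

Each transition state can now be taken in turn. In both members the reacting atoms form a ring of five atoms there, and the methoxycarbonyl member has its carbonyl group s-trans. The group was changed on C3, and the next bond to ask about is C3-C6. By bond order is meant the Wiberg bond order in the IAO basis, at B3LYP-D3(BJ)/def2-SVP. How long is C3-C6 at each saddle point, and how far has it come? Here the optimised structures give this result: the two members are about the same in the C3-C6 distance and the share of its change in bond order that C3-C6 has made, all at the transition state.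

The other new bond is N4-C9. For the length of this bond, N4-C9 at the transition state of the methyl member, 2.53 Å, is longer than that bond at the transition state of the methoxycarbonyl member, 2.37 Å. As for its progress, the share of its change in bond order that N4-C9 has made at the transition state of the methyl member, 16%, is smaller than that at the transition state of the methoxycarbonyl member, 22%. Within the methyl member, C3-C6 is further along than N4-C9 at the transition state of the methyl member. On the position of the saddle point along the path, the transition state is early in both members.

At the end of the step stands the drawn ring, and in the calculation the reaction energy in electronic energy between the separate, relaxed molecules of the two sides at ωB97M-V/def2-TZVP//B3LYP-D3(BJ)/def2-SVP in the gas phase for the methoxycarbonyl member, -50.2 kcal/mol, is higher than that for the methyl member, -61.8 kcal/mol. A second computed comparison of the two barriers comes from the method of the geometries: the barrier in electronic energy above the separated molecules at B3LYP-D3(BJ)/def2-SVP in the gas phase for the methoxycarbonyl member, 13.9 kcal/mol, is higher than that for the methyl member, 8.3 kcal/mol.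

How does the N4-C9 distance at the transition state go with the barrier in this pair?

In this pair the lower barrier in electronic energy above the separated molecules at ωB97M-V/def2-TZVP//B3LYP-D3(BJ)/def2-SVP in the gas phase goes with the longer N4-C9 distance at the transition state.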